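In `[CH:2]#[N+:1][CH2-:9]` the positively charged N1 sits between the methine carbon C2 and the negatively charged methylene carbon C9. In `COC(=O)[C:8]1=[CH:5]C(=O)C=CC1=O` the ring carbon C8 carries the methyl ester group and adjoins one ring ketone, and C5 carries a hydrogen and adjoins the other ketone. The new bonds C2-C8 and C9-C5 form, so a five-membered ring is fused onto the six-membered dione in `COC(=O)[C@@:8]12C(=O)C=CC(=O)[C@@H:5]1[CH2:9][N:1]=[CH:2]2`. C8-C5 drops to a single bond, and C2-N1 drops from a triple to a double bond. C8 ends with four carbon neighbours, the ester group among them.

From these structures the forecaster reasoned that the dipole would donate from a high-lying filled orbital into the empty orbital of the alkene. It reasoned that the three carbonyl groups on or beside C8 and C5 should push that empty orbital down, so that the gap would be small and the barrier should be small as well. The ester group at C8 was expected to resist the approach of C2 somewhat. For the reaction energy the forecaster argued that two carbon-carbon single bonds would replace one alkene pi bond and the weak pi bonding of the dipole. It reasoned that the disappearance of the charge separation should add a large gain. The forecaster therefore expected a strongly energy-releasing step.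

In the transition state, a carbonyl group conjugated with the reacting C8-C5 double bond is s-cis to that bond. For the energies, the level is ωB97M-V/def2-TZVP//B3LYP-D3(BJ)/def2-SVP in the gas phase and the energies are given in electronic energy, unless something else is named; a barrier is counted from the separated molecules. The calculation gives a barrier in electronic energy above the separated molecules at ωB97M-V/def2-TZVP//B3LYP-D3(BJ)/def2-SVP in the gas phase that comes to -5.9 kcal/mol. On the height of this saddle point, the blind forecast of 7.0 kcal/mol for the barrier in electronic energy above the separated molecules at ωB97M-V/def2-TZVP//B3LYP-D3(BJ)/def2-SVP in the gas phase was 12.9 kcal/mol too high. The product side shows a reaction energy of -74.5 kcal/mol in electronic energy between the separate, relaxed molecules of the two sides at ωB97M-V/def2-TZVP//B3LYP-D3(BJ)/def2-SVP in the gas phase. The blind forecast of -50.0 kcal/mol for the reaction energy in electronic energy between the separate, relaxed molecules of the two sides at ωB97M-V/def2-TZVP//B3LYP-D3(BJ)/def2-SVP in the gas phase was 24.5 kcal/mol too high.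

The same saddle point can be quoted with other methods: on the geometries optimised at B3LYP-D3(BJ)/def2-SVP, the saddle point's and those of the minima on both sides, the barrier in electronic energy above the separated molecules in the gas phase comes to -9.1 kcal/mol at B3LYP-D3(BJ)/def2-SVP, -10.0 kcal/mol at B3LYP-D3(BJ)/6-31G(d), -7.9 kcal/mol at M06-2X/6-311+G(d,p) and -5.9 kcal/mol at ωB97M-V/def2-TZVP. Against the geometry's own method, in electronic energy in the gas phase, the change from B3LYP-D3(BJ)/def2-SVP to B3LYP-D3(BJ)/6-31G(d)//B3LYP-D3(BJ)/def2-SVP moves the barrier, counted from the separated molecules, by 1.0 kcal/mol, which counts as about the same. For the other functional, in electronic energy in the gas phase, the change from B3LYP-D3(BJ)/def2-SVP to M06-2X/6-311+G(d,p)//B3LYP-D3(BJ)/def2-SVP raises the barrier, counted from the separated molecules, by 1.2 kcal/mol. The continuum models come next: going from the gas phase to a conductor-like polarizable continuum model of toluene at B3LYP-D3(BJ)/def2-SVP, in electronic energy, moves the barrier, counted from the separated molecules, by 0.6 kcal/mol, which counts as about the same. With the other toluene model, going from the gas phase to the SMD (solvation model based on density) continuum model of toluene at B3LYP-D3(BJ)/def2-SVP, in electronic energy, moves the barrier, counted from the separated molecules, by 0.1 kcal/mol, which counts as about the same. For acetonitrile, going from the gas phase to a conductor-like polarizable continuum model of acetonitrile at B3LYP-D3(BJ)/def2-SVP, in electronic energy, lowers the barrier, counted from the separated molecules, by 1.2 kcal/mol. Finally, going from the gas phase to the SMD (solvation model based on density) continuum model of acetonitrile at B3LYP-D3(BJ)/def2-SVP, in electronic energy, moves the barrier, counted from the separated molecules, by 0.4 kcal/mol, which counts as about the same.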